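Look at the two molecules as drawn before you think of any energy. In `COC(=O)[C:8](C#N)=[N+:3]=[N-:5]` the carbon C8 carries a methyl ester group and a cyano group, and it is joined to N3, which is joined to the terminal N5. In `CO[C:1]#[CH:9]` a methoxy group stands on C1, and C9 bears only a hydrogen. What has to happen? C8-C1 forms and N5-C9 forms, and the product `COC(=O)[C@:8]1(C#N)[N:3]=[N:5][CH:9]=[C:1]1OC` is a ring of five atoms.

How high would you put the climb from the structures alone? The forecaster reasoned that the ester and cyano groups pull density out of the diazo unit and make N5 more electrophilic. It reasoned that the methoxy group pushes density onto C9 and leaves C1 poorer in electrons. The polarities of the two partners should then line up, and that should make the barrier lower than for a plain alkyne. The forecaster thought that what remains to pay for is the bending of the alkyne and of the diazo unit. For the reaction energy it expected a strong release from turning two pi bonds into two sigma bonds, which it thought would be tempered by the non-aromatic character of the ring.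

Now the convention: barriers are counted from the separated molecules; unless something else is named they are given in electronic energy, in the gas phase, at ωB97M-V/def2-TZVP//B3LYP-D3(BJ)/def2-SVP. For this saddle point you get a barrier in electronic energy above the separated molecules at ωB97M-V/def2-TZVP//B3LYP-D3(BJ)/def2-SVP in the gas phase that comes to 20.6 kcal/mol. On that number, the blind forecast of 13.0 kcal/mol for the barrier in electronic energy above the separated molecules at ωB97M-V/def2-TZVP//B3LYP-D3(BJ)/def2-SVP in the gas phase came out 7.6 kcal/mol too low. The whole step has a reaction energy of -51.5 kcal/mol in electronic energy between the separate, relaxed molecules of the two sides at ωB97M-V/def2-TZVP//B3LYP-D3(BJ)/def2-SVP in the gas phase. The blind forecast of -44.0 kcal/mol for the reaction energy in electronic energy between the separate, relaxed molecules of the two sides at ωB97M-V/def2-TZVP//B3LYP-D3(BJ)/def2-SVP in the gas phase came out 7.5 kcal/mol too high.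

Which other numbers describe the same saddle point? Change the kind of energy. Going from electronic energy to electronic energy with zero-point energy at B3LYP-D3(BJ)/def2-SVP in the gas phase moves the barrier, counted from the separated molecules, by 0.5 kcal/mol, which counts as about the same. The enthalpy of activation is the difference in enthalpy between the transition state and the chosen starting point, thermal terms included. Here going from electronic energy to enthalpy at B3LYP-D3(BJ)/def2-SVP in the gas phase moves the barrier, counted from the separated molecules, by 0.2 kcal/mol, which counts as about the same. The free energy is another matter, and the calculation arrives at a barrier in free energy (harmonic, 1 M) above the separated molecules at ωB97M-V/def2-TZVP//B3LYP-D3(BJ)/def2-SVP in the gas phase that comes to 31.3 kcal/mol.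

And from where do you count? Take the complex as the starting point, and the same saddle point has a barrier in electronic energy above the complex of the two partners at ωB97M-V/def2-TZVP//B3LYP-D3(BJ)/def2-SVP in the gas phase that comes to 27.0 kcal/mol.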